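Which of the two reacting bonds has come further at the saddle point of this step? I write the step down before I touch that question: `C[N@+:3](Cc1ccccc1)([CH2:6][C:9]#[CH:4])[O-:8]>>C[N:3](Cc1ccccc1)[O:8][CH:4]=[C:9]=[CH2:6]`.

As drawn, from left to right, this step is a [2,3] shift of propargylamine N-oxides to O-allenyl hydroxylamines.

I start on the left. N3 carries four groups: a methyl group, a benzyl group, the oxygen O8 and the methylene carbon C6. N3 has a formal positive charge and O8 a formal negative charge. C6 leads to C9, and C9 is triple-bonded to the terminal carbon C4. So the reacting atoms run around a chain from O8 through N3, C6 and C9 to C4.

Now the right. O8 stays bonded to N3, and it is also bonded to C4. C6 has lost its link to nitrogen. The three carbons C4, C9 and C6 now make an allene, and the charges on N3 and O8 are gone from the drawing.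

I commit to the bookkeeping. C4-O8 forms. C6-N3 breaks. C9-C6 rises to a double bond. C4-C9 drops to a double bond.

Next, the saddle point. The optimised structure has a single imaginary frequency of 167i cm-1. Which atoms carry that motion? Of the stretching of the two forming and breaking bonds in the imaginary mode, C4-O8 makes up 91%.

I want the geometry now. The saddle point has lengths of 2.21 Å for C4-O8 and 2.02 Å for C6-N3 at the transition state. I need the ends of the path beside those values. The breaking bond starts from a C6-N3 distance of 1.53 Å at the reactant end of the path, and the new bond ends at a C4-O8 distance of 1.37 Å at the product end of the path.

Distances are one measure, and I want a second. Charges are IAO charges and bond orders are Wiberg bond orders in the IAO basis, at B3LYP-D3(BJ)/def2-SVP. C4-O8 stands at 23% of its change in bond order at the transition state, and C6-N3 stands at 49% of its change in bond order. That settles my opening question: C6-N3 is further along than C4-O8 at the transition state.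

What about the two carbon-carbon bonds in the chain? The saddle point has a bond order of 1.34 for C9-C6 at the transition state and a bond order of 2.54 for C4-C9.

What happens to the negative charge on the oxygen? I compare the two points: the calculation has a charge of -0.70 e on O8 at the reactant end of the path and a charge of -0.48 e on O8 at the transition state. And the carbon leaving nitrogen? It goes with a charge of -0.17 e on C6 at the reactant end of the path and a charge of -0.25 e on C6 at the transition state.

Where does this point lie between reactant and product? This is an early transition state. What shape does the path take? The path runs in two stages through a single transition state, with no minimum between them.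

Only the energy is left. How high is the pass? I fix the convention here: unless something else is named, an energy here is a free energy (low modes after Grimme, 1 atm) at ωB97M-V/def2-TZVP on geometries from B3LYP-D3(BJ)/def2-SVP in the gas phase, and a barrier is counted from the minimum at the reactant end of the path. This step has a barrier in free energy (low modes after Grimme, 1 atm) above the minimum at the reactant end of the path at ωB97M-V/def2-TZVP//B3LYP-D3(BJ)/def2-SVP in the gas phase that comes to 21.0 kcal/mol.

Where does it end? The allene product closes the path with a -16.7 kcal/mol reaction energy in free energy (low modes after Grimme, 1 atm) between the minima at the two ends of the path at ωB97M-V/def2-TZVP//B3LYP-D3(BJ)/def2-SVP in the gas phase.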